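The question is which bonds change in this step and what barrier it carries. On the reacting atoms, the step `[CH2-][C:3]1=[N:5]CC=[N+:7]1C>>C=[C:3]=[N:5]C/C=[N:7]/C` carries a methylene end with a formal negative charge on C3 and a methyl group on N7. In this step, as in every member of its class, a carbon-nitrogen bond breaks and a carbon-carbon single bond becomes a double bond; the members are steps that start from one molecule, all from a public data set and recomputed here. Membership goes by the changing bonds and by which of them share an atom, not by what else the molecule bears; the largest member has 10 non-hydrogen atoms. The reactant is a five-membered ring made of C3, N5, a methylene carbon, a methine carbon and N7. C3 stands between the two nitrogens, doubly bonded to N5 and singly bonded to N7, and outside the ring it bears the charged methylene end. N7 holds the formal positive charge; it is doubly bonded to the ring methine carbon and singly bonded to its methyl group. N5 has the ring methylene as its other neighbour. N7-C3 breaks, which opens the ring to a chain. The product is an open chain with no formal charges. C3 now bears a double bond to the former methylene end beside its double bond to N5, and it has no other neighbour. N7 is now a neutral imine nitrogen, bearing the methine carbon and the methyl group.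

The two barriers are taken from the minimum at the reactant end of the path; one level serves throughout, B3LYP-D3(BJ)/def2-SVP in the gas phase, for geometries and harmonic frequencies too; in this class one molecule passes through the saddle point. At absolute zero the vibrations still hold energy, the zero-point energy; its change up to the saddle point corrects the electronic barrier. This step's barrier: 4.0 kcal/mol in electronic energy, 3.3 kcal/mol with zero-point energy; the correction is -0.7 kcal/mol. Among 74 steps of this class the correction runs from -1.4 kcal/mol to -0.7 kcal/mol in four cases of five, with -1.1 kcal/mol as its median; the step told here lies at the upper end of that range. On a further step of the class take 1.1 kcal/mol off the electronic barrier and keep a margin of 0.4 kcal/mol: that held in at least four of five counted steps. On this step the rule predicts 2.9 kcal/mol, the calculation finds 3.3 kcal/mol, 0.4 kcal/mol away, inside the margin.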